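Which bonds change in this step, and how high is its barrier?

The step as drawn is `C/[C:8](=[CH:3]/[C:1](c1ccccc1Cl)=[O:5])[O:9][CH:2]=O>>C[C:8](/[CH:3]=[C:1](/c1ccccc1Cl)[O:5][CH:2]=O)=[O:9]`. In the reactant a formyl group sits on O9: C2 bears one hydrogen and a carbonyl oxygen, and its third bond goes to O9. O9 is joined to C8, which also carries a methyl group and is double-bonded to C3. C3 bears one hydrogen and is joined to C1. C1 is a ketone carbon, double-bonded to O5, and its remaining bond goes to a phenyl ring that carries chlorine on the ring carbon next to the point of attachment.

The step drawn here, read from left to right, is a 1,5-shift of an acyl group between the two oxygens of an enol ester of a 1,3-dicarbonyl compound.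

The acyl group here is the formyl group, and C2 is its reacting atom. At C2, O5-C2 forms and O9-C2 breaks. C2 keeps its hydrogen and its carbonyl oxygen, so the formyl group arrives on O5 intact. The three carbons between the two oxygens carry the other changes. C8-O9 rises to a double bond. C3-C8 drops to a single bond. C1-C3 rises to a double bond. O5-C1 drops to a single bond. The methyl group on C8, the hydrogen on C3 and the chlorophenyl ring on C1 stay in place, and none of their bonds is on the list of changes.

The product, `C[C:8](=[O:9])/[CH:3]=[C:1](\[O:5][CH:2]=O)c1ccccc1Cl`, is an isomer of the reactant. New in it are the methyl ketone at C8, with O9 as its carbonyl oxygen, and the formate ester oxygen O5 on C1, which now bears the chlorophenyl ring and is double-bonded to C3.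

Both barriers are electronic energies in the gas phase, counted from the reactant at its lowest located minimum, on geometries from B3LYP-D3(BJ)/def2-SVP. From B3LYP/def2-SVP to B3LYP-D3(BJ)/def2-SVP this step's barrier goes from 10.4 kcal/mol to 10.5 kcal/mol: by +0.1 kcal/mol. That move has a median of -0.1 kcal/mol in its class (160 steps computed alike) and runs from -1.7 kcal/mol to +0.3 kcal/mol in eight of ten: this step lies inside that span. A small median move, -0.1 kcal/mol: on a next step of this class computed alike allow for 1.6 kcal/mol around the barrier at B3LYP/def2-SVP with the median added: so near the sum came to the barrier at B3LYP-D3(BJ)/def2-SVP in eight of ten or more of these steps. On this step itself 10.4 kcal/mol with the median added gives 10.3 kcal/mol, 0.2 kcal/mol from the 10.5 kcal/mol at B3LYP-D3(BJ)/def2-SVP: within that allowance.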